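`Brc1ccc([C@@H:6]2[CH2:3][CH:7]=[N:2]2)cc1`

Which bonds have to be made and broken at C3-C6, C3-C7, N2-C6 and C7-N2 to take `Brc1ccc([C@@H:6]2[CH2:3][CH:7]=[N:2]2)cc1>>Brc1ccc(/[CH:6]=[N:2]\[CH:7]=[CH2:3])cc1` from left to right?

As drawn, from left to right, this step is a four-electron ring opening of a 1-azetine.

Let us read the four bonds off the drawing. One bond breaks outright: C3-C6, a single bond of the ring. No bond forms between atoms that were apart, and no hydrogen moves, so the three other changes are changes of order between atoms that are bonded on both sides. C3-C7 rises to a double bond. N2-C6 rises to a double bond. C7-N2 drops to a single bond.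

Now the molecule on the left, `Brc1ccc([C@@H:6]2[CH2:3][CH:7]=[N:2]2)cc1`. It holds a four-membered ring of C6, C3, C7 and N2, and the one double bond of that ring is C7-N2. Going round the ring, N2 carries no hydrogen and is bonded to C7 and C6. C7 carries one hydrogen. C3 is a methylene carbon between C7 and C6. C6 carries one hydrogen and the para-bromophenyl group, and with N2 and C3 as its other two neighbours it is a stereocentre, drawn with one defined configuration. The bromine stands on the benzene ring opposite the carbon joined to C6, and neither the bromine nor the benzene ring has a bond among those that change.

In `[CH2:3]=[CH:7]/[N:2]=[CH:6]\c1ccc(Br)cc1` the ring is gone, and an open chain runs from the aryl group through C6, N2 and C7 to C3. C6 bears its hydrogen and the aryl group and is no stereocentre here, and C3 is a methylene end.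

Geometries from B3LYP-D3(BJ)/def2-SVP; on them electronic energies in the gas phase, barriers from the reactant at its lowest located minimum.

From B3LYP/def2-SVP to B3LYP-D3(BJ)/def2-SVP this step's barrier goes from 35.1 kcal/mol to 34.5 kcal/mol: by -0.6 kcal/mol.

The class's own record, 328 steps computed alike: a median move of -0.3 kcal/mol, eight of ten from -1.3 kcal/mol to +0.3 kcal/mol: this step lies inside that span.

The class's median move, -0.3 kcal/mol, is small: what counts on a next step of this class computed alike is the allowance: the barrier at B3LYP/def2-SVP with the median added came within 1.0 kcal/mol of the barrier at B3LYP-D3(BJ)/def2-SVP in eight of ten or more of these steps.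

For this step too the sum came within the allowance: 34.8 kcal/mol, 0.3 kcal/mol from its barrier at B3LYP-D3(BJ)/def2-SVP.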